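The forecaster had the drawn structures, the bonds that change, the level, the medium and the question asked; it had no number from the calculation. The reaction in front of it is `FC(F)(F)/[CH:4]=[CH:5]/[CH:6]=[CH2:1].O=C1C=CC(=O)[CH:9]=[C:3]1F>>O=C1C=CC(=O)[C@@H:9]2[C@@H:4](C(F)(F)F)[CH:5]=[CH:6][CH2:1][C@:3]12F`. The step drawn here, read from left to right, is a Diels-Alder reaction. Partner A is `[CH2:1]=[CH:6]/[CH:5]=[CH:4]/C(F)(F)F`, which bears C1, C4, C5 and C6, and partner B is `O=C1C=CC(=O)[C:3](F)=[CH:9]1`, which bears C3 and C9.

Start with what the drawing shows. C1 is the bare methylene end of partner A. C4, at the other end of its chain of four carbons, carries the trifluoromethyl group. C3 and C9 are neighbours in the six-membered ring of partner B. C3 bears the fluorine, C9 bears a hydrogen, and each of the two is bonded to a carbonyl carbon. Two bonds form, C1-C3 and C4-C9, and a new six-membered ring closes through C1, C6, C5, C4, C9 and C3. C6-C5 rises to a double bond. C1-C6 drops to a single bond, C5-C4 drops to a single bond, and C3-C9 drops to a single bond.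

The forecaster reasoned that the two carbonyl groups and the fluorine would make partner B strongly electron-poor. It reasoned that the trifluoromethyl group would weaken partner A as a donor. The barrier should then sit a little above that of a plain diene with the same kind of partner. The forecaster expected C1 to be the open and more nucleophilic end of partner A. It judged the trifluoromethyl group on C4 to be the main obstacle. C4-C9 should then be the longer of the two new bonds, and C1-C3 should be the shorter one. The forecaster reasoned that an energy-releasing reaction with so reactive a partner would still have long bonds at the transition state, and it concluded that this transition state would be early.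

Now the calculation. The transition state here is the exo one, its reacting atoms forming a ring of six. The located saddle point has a single imaginary frequency of 459i cm-1. The path runs in one stage.

Take the fluorine end of the new ring to begin with. The optimised structure has a C1-C3 distance of 2.19 Å at the transition state. The forecast of 2.15 Å for C1-C3 is 0.04 Å shorter than the calculated value and counts as a hit. Next comes the end that carries the trifluoromethyl group. Here the structure shows a C4-C9 distance of 2.29 Å. The forecast of 2.45 Å for C4-C9 is 0.16 Å longer than the calculated value. Set side by side, C4-C9 at the transition state, 2.29 Å, is longer than C1-C3, 2.19 Å. For scale, the product has a C1-C3 distance of 1.51 Å at the product end of the path and a C4-C9 distance of 1.55 Å.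

How far have the bonds come at this point? Distances tell a chemist part of that, and bond orders tell the rest. Here the bond orders are of Wiberg's kind, in the IAO basis and the charges are IAO charges, at B3LYP-D3(BJ)/def2-SVP. The two new bonds stand at a C1-C3 bond order of 0.36 at the transition state and a C4-C9 bond order of 0.34. Among the bonds present from the start, the calculation has a C6-C5 bond order of 1.39 and a C3-C9 bond order of 1.36. C1-C3 has covered 36% of the way to its product bond order, and C4-C9 has covered 35% of the way to its product bond order. C1-C3 and C4-C9 are about equally far along at the transition state. The two forming bonds have made 36% of their change in bond order on average at the transition state. The blind forecast that the transition state would be early holds: this is an early transition state.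

Once the bonds are placed, the next thing to ask about is charge. Between the two molecules, partner A has given up 0.11 e of charge at the transition state, and partner B has taken up 0.11 e of charge at the transition state. At C4 the calculation has -0.21 e on C4 at the reactant end of the path and -0.16 e on C4 at the transition state. At C3 it has 0.28 e on C3 at the reactant end of the path and 0.25 e on C3 at the transition state. The frontier orbitals of the pair come next: the gap from the HOMO of partner B to the LUMO of partner A at B3LYP-D3(BJ)/def2-SVP, 6.0 eV, is larger than the gap from the HOMO of partner A to the LUMO of partner B at B3LYP-D3(BJ)/def2-SVP, 3.3 eV.

On to the energies: energies are given in free energy (harmonic, 1 atm) at ωB97X-D/def2-TZVP//B3LYP-D3(BJ)/def2-SVP in the gas phase, unless something else is named, and a barrier is counted from the separated molecules. Getting the two molecules into their transition-state shapes has a price. The electronic distortion energy of partner A at B3LYP-D3(BJ)/def2-SVP in the gas phase, 22.7 kcal/mol, is larger than that of partner B, 12.6 kcal/mol. Against that price stands the attraction between them. The 22.7 kcal/mol of electronic energy to distort partner A, the 12.6 kcal/mol of electronic energy to distort partner B and the electronic interaction energy of -20.9 kcal/mol between them add up to the barrier of 14.4 kcal/mol in electronic energy above the separated molecules at B3LYP-D3(BJ)/def2-SVP in the gas phase.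

Next, the medium around the molecules. Going from the gas phase to the SMD (solvation model based on density) continuum model of acetonitrile at B3LYP-D3(BJ)/def2-SVP, in electronic energy, lowers the barrier, counted from the separated molecules, by 1.3 kcal/mol. Going from the gas phase to the SMD (solvation model based on density) continuum model of toluene at B3LYP-D3(BJ)/def2-SVP, in electronic energy, moves the barrier, counted from the separated molecules, by 0.4 kcal/mol, which counts as about the same.

Across the whole step the calculation has a reaction energy of -21.8 kcal/mol in free energy (harmonic, 1 atm) between the separate, relaxed molecules of the two sides at ωB97X-D/def2-TZVP//B3LYP-D3(BJ)/def2-SVP in the gas phase. How high is the climb itself? With the saddle point and the minima on both sides kept as optimised at B3LYP-D3(BJ)/def2-SVP, the barrier in free energy (harmonic, 1 atm) above the separated molecules in the gas phase comes to 29.5 kcal/mol at B3LYP-D3(BJ)/def2-SVP, 41.4 kcal/mol at B3LYP/6-31G(d), 33.5 kcal/mol at M06-2X/6-311+G(d,p), 36.4 kcal/mol at M06-2X/def2-TZVP and 39.2 kcal/mol at ωB97X-D/def2-TZVP. The blind forecast of 30.5 kcal/mol for the barrier in free energy (harmonic, 1 atm) above the separated molecules at ωB97X-D/def2-TZVP//B3LYP-D3(BJ)/def2-SVP in the gas phase lies 8.7 kcal/mol under the calculated value.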